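Which bonds change in `Brc1cc[c:9]([N:3]=[N+:5]=[N-:6])[n:2]c1>>Brc1cc[c:9]2[n:3][n:5][n:6][n:2]2c1`, and how high is the barrier of this step?

The structures give the starting point. The reactant is a pyridine ring with two substituents: an azide group on C9 and a bromine atom on the ring carbon across from C9. C9 is bonded to the ring nitrogen N2, so the azide group stands directly next to that nitrogen. N2 carries no substituent and no hydrogen; its only bonds are those to its two ring neighbours, C9 and an unlabelled ring carbon that bears hydrogen. The azide group is a chain of three nitrogens: N3 is bonded to C9, N5 is the central atom and N6 the terminal one. As drawn, N5 carries a formal plus charge and N6 a formal minus charge, while N3 and N2 carry none.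

Now count along the atoms. N2, C9, N3, N5 and N6 form an open chain of five atoms, with N2 at one end and N6 at the other. A bond between those two ends closes a five-membered ring, and that is the new ring of the product: one carbon, C9, and four nitrogens. The new bond N2-N6 forms. No bond breaks, and no atom enters or leaves, so reactant and product are isomers. C9 and N2 are the two atoms shared by the six-membered and the five-membered ring of the product. The bromine stays on its carbon, and no bond at that carbon changes. The formal charges on N5 and N6 are absent from the drawn product. C9-N3, a single bond in the reactant as drawn, gains double-bond character in the product.

The height of the barrier between the two structures now comes from the calculation.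

No structure was relaxed in a solvent: each number there rests on single points at the gas-phase geometries and is set against the gas phase; energies are electronic, at B3LYP-D3(BJ)/def2-SVP, the barrier counted from the minimum at the reactant end of the path; 0.5 kcal/mol or less counts as about the same.

In the calculation the ring closure has a barrier of 21.5 kcal/mol in the gas phase.

The conductor-like model lowers the barrier by 1.4 kcal/mol in acetonitrile and lowers it by 0.7 kcal/mol in toluene.

SMD lowers the barrier by 2.2 kcal/mol in acetonitrile and lowers it by 1.4 kcal/mol in toluene.

Between the conductor-like model and SMD the barrier differs most for acetonitrile: by 0.8 kcal/mol, SMD's being the lower.

Charges are IAO charges.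

The labelled atoms are the ring nitrogen N2, the ring carbon C9 and the azide nitrogens N3, N5 and N6; at them N2-N6 forms, C9-N3 gains double-bond character, and the computed order of N5-N6 goes down.

At the transition state the labelled atoms bear 0.37 e less charge, signs aside, than at the reactant end of the path.

Take 100 steps computed alike whose labelled atoms bear over 0.10 e less charge, signs aside, at the transition state: acetonitrile in the conductor-like model lowers the barrier in 31 of them, leaves it about the same in 36 and raises it in 33; this step is among the 31 with the lower barrier; in SMD acetonitrile lowers this step's barrier.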